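Notes to self on the ring opening of `[H]/N=C1\[C-:3](O)[C@H:2](O)[N@H+:1]1C` to `[H]/N=C(\[C:3](O)=[CH:2]/O)[NH:1]C`.

Start with what the drawing says. The reactant holds a ring of four atoms. N1 is in that ring, carries a methyl group and a hydrogen, and is drawn with a positive formal charge. Next to it comes C2, which bears a hydroxyl group and a hydrogen. Then comes C3, drawn as a carbanion with its own hydroxyl group. The fourth ring atom is the carbon of the exocyclic imine, bonded to both C3 and N1. Plus and minus sit in one small ring, two bonds apart.

The product is an open chain. N1-C2 breaks, and the ring is gone. C3-C2 rises to a double bond, so the formal charges cancel and what remains is a neutral chain: the imine carbon keeps N1 as a plain methylamino substituent and keeps C3, which now is one end of an enediol unit. Nothing new forms between heavy atoms. One bond is lost, one neighbour is reordered, and the reacting atoms sit in a ring of four atoms at the saddle point.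

Where on the path does the saddle point lie? In the calculation this is a central transition state.

How high is the climb, then? Convention to keep straight: unless something else is named, an energy here is an electronic energy at ωB97M-V/def2-TZVP on geometries from B3LYP-D3(BJ)/def2-SVP in the gas phase, and a barrier is counted from the minimum at the reactant end of the path. For this opening the computed path has a 16.0 kcal/mol barrier in electronic energy above the minimum at the reactant end of the path at ωB97M-V/def2-TZVP//B3LYP-D3(BJ)/def2-SVP in the gas phase. The step as a whole comes with a reaction energy of -42.1 kcal/mol in electronic energy between the minima at the two ends of the path at ωB97M-V/def2-TZVP//B3LYP-D3(BJ)/def2-SVP in the gas phase.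

Now the question I care about for later: what number was available before this case was treated by itself? That needs a reference group.

The class is defined by the bonds that break and change their bond order (N1-C2 breaks, and C3-C2 changes its bond order), by one reactant molecule and by the RGD1 data set, computed anew at B3LYP-D3(BJ)/def2-SVP; nothing else is shared by rule. The numbers of the class are counted over 33 of the reactions of this class from the RGD1 data set that we have computed anew, drawn by lot, each with a path of our own that joins its two ends.

Over that sample the calculations give a median barrier of the class of 10.2 kcal/mol in electronic energy above the minimum at the reactant end of the path. The bottom edge of the spread is marked by a 10th-percentile barrier of the class of 7.0 kcal/mol. The energy change across the sample is summarised by a median reaction energy of the class of -50.7 kcal/mol in electronic energy.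

Using the card for this molecule: the class card's estimate of 10.2 kcal/mol for the barrier in electronic energy above the minimum at the reactant end of the path at ωB97M-V/def2-TZVP//B3LYP-D3(BJ)/def2-SVP in the gas phase, made without this reaction, came out 5.8 kcal/mol too low. As a yardstick for the card itself, its check on its own sample yields a mean absolute error of 2.7 kcal/mol for the card's own estimate of the barrier in electronic energy (the median of the other members), each member left out in turn.

Last, the geometry of the breaking bond. How stretched is N1-C2 at the saddle points of the sample? The middle value is a median N1-C2 length of 1.83 Å at the transition states of the class, and the spread is bracketed by a 10th-percentile N1-C2 length of 1.73 Å and a 90th-percentile N1-C2 length of 1.93 Å. The optimised saddle point of this reaction has N1-C2 measuring 2.02 Å at the transition state. Carried over to this reaction, the class card's estimate of 1.83 Å for N1-C2 at the transition state, made without this reaction, came out 0.19 Å too short.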